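`Cc1ccc(/[CH:5]=[CH:2]/[CH2:7][Si:4](F)(F)F)cc1`

Two bonds carry this step, Si4-C7 and Si4-C5, and you read both off the drawing: `Cc1ccc(/[CH:5]=[CH:2]/[CH2:7][Si:4](F)(F)F)cc1>>Cc1ccc([C@H:5]([CH:2]=[CH2:7])[Si:4](F)(F)F)cc1`. Si4-C7 breaks and Si4-C5 forms. The silicon atom with its three fluorines starts on the methylene carbon C7 and ends on C5, the carbon that bears the methyl-substituted benzene ring. What about the carbons in between? C7-C2 rises to a double bond, and C2-C5 drops to a single bond. As drawn, from left to right, this step is a 1,3-silyl shift of an allylsilane.

Two questions stay open for you. How high is the barrier of this step? And is that height one number or several, once you ask which kind of energy you mean? Every answer belongs to one and the same saddle point. You need a convention before any figure appears. For everything below, barriers are counted from the minimum at the reactant end of the path; unless something else is named they are given in electronic energy, in the gas phase, at ωB97M-V/def2-TZVP//B3LYP-D3(BJ)/def2-SVP.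

What does the bare electronic energy say? The calculation gives a 47.5 kcal/mol barrier at ωB97M-V/def2-TZVP//B3LYP-D3(BJ)/def2-SVP in the gas phase, in electronic energy, above the minimum at the reactant end of the path. What happens when you bring in the zero-point term? The step now shows a 46.6 kcal/mol barrier at ωB97M-V/def2-TZVP//B3LYP-D3(BJ)/def2-SVP in the gas phase, in electronic energy with zero-point energy, above the minimum at the reactant end of the path. Where do you go from there? You move one rung along the ladder, to enthalpy. The step carries a 46.1 kcal/mol barrier at ωB97M-V/def2-TZVP//B3LYP-D3(BJ)/def2-SVP in the gas phase, in enthalpy, above the minimum at the reactant end of the path. And once you reach free energy? The saddle point then stands at a 48.3 kcal/mol barrier at ωB97M-V/def2-TZVP//B3LYP-D3(BJ)/def2-SVP in the gas phase, in free energy (harmonic, 1 atm), above the minimum at the reactant end of the path. What if you alter the treatment of the low modes? You then read a 47.6 kcal/mol barrier at ωB97M-V/def2-TZVP//B3LYP-D3(BJ)/def2-SVP in the gas phase, in free energy (low modes after Grimme, 1 atm), above the minimum at the reactant end of the path.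

One choice remains for you to make. The standard state of a free energy for a dissolved species is the reference condition, a fixed pressure or a fixed concentration, at which every species is taken to be present. Switch that reference, and the harmonic treatment brings a 48.3 kcal/mol barrier at ωB97M-V/def2-TZVP//B3LYP-D3(BJ)/def2-SVP in the gas phase, in free energy (harmonic, 1 M), above the minimum at the reactant end of the path. The Grimme treatment of the low modes brings a 47.6 kcal/mol barrier at ωB97M-V/def2-TZVP//B3LYP-D3(BJ)/def2-SVP in the gas phase, in free energy (low modes after Grimme, 1 M), above the minimum at the reactant end of the path.

Where does the step lead? It leads to the isomer with silicon on C5 and the double bond between C2 and C7. The step has a reaction energy of 5.7 kcal/mol at B3LYP-D3(BJ)/def2-SVP in the gas phase, in electronic energy, between the minima at the two ends of the path. The path has a reaction energy of 5.3 kcal/mol at ωB97M-V/def2-TZVP//B3LYP-D3(BJ)/def2-SVP in the gas phase, in electronic energy, between the minima at the two ends of the path.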